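`C/[N:2]=[N+:7](\C)[N-:4]C(=O)C(F)(F)F.FC(F)[C:8]#[CH:3]`

Methyl groups sit on N2 and N7 of the one molecule, a trifluoroacetyl group sits on N4 of the same molecule, and the other molecule carries a difluoromethyl group on C8 and a hydrogen on C3, as the reaction drawn here has it: `C/[N:2]=[N+:7](\C)[N-:4]C(=O)C(F)(F)F.FC(F)[C:8]#[CH:3]>>C[N:2]1[N:7](C)[N:4](C(=O)C(F)(F)F)[C:8](C(F)F)=[CH:3]1`.

The step drawn here, read from left to right, is a 1,3-dipolar cycloaddition of an azimine to an alkyne.

What is each molecule on the left? The azimine is an open chain of three nitrogen atoms, N2, N7 and N4 in that sequence. A double bond joins N2 to N7, N7 bears the formal positive charge and N4 the formal negative charge. The alkyne is a terminal one, with its triple bond between C3 and C8.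

What stands on the right? The product is one neutral molecule, a five-membered ring of N2, N7, N4, C8 and C3. Each of its three nitrogen atoms has three single bonds, and neither nitrogen nor carbon bears a formal charge.

Which bonds are new? Two bonds form: N2-C3 closes one side of the ring, and N4-C8 closes the other.

Which bonds are gone? No bond breaks as drawn. N2-N7 drops to a single bond, and C3-C8, a triple bond on the left, is a double bond on the right.

Which end of the alkyne goes to which end of the azimine? The carbon with the hydrogen is bonded to the nitrogen with the methyl group at the chain's end, and the carbon with the difluoromethyl group is bonded to the nitrogen with the trifluoroacetyl group.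

The energies are electronic, in the gas phase; one set of geometries, optimised at B3LYP-D3(BJ)/def2-SVP, serves both levels; each reaction energy is taken between the separate, relaxed molecules of the two sides. At M06-2X/def2-TZVP this step's reaction energy is -63.1 kcal/mol; at ωB97M-V/def2-TZVP it is -65.8 kcal/mol, a shift of -2.7 kcal/mol. Within the class, over 413 counted steps, the median shift is -2.8 kcal/mol and eight of ten fall between -3.7 kcal/mol and -1.8 kcal/mol; this step is among those counted and lies inside that span. For a further step in this class, the class's rule gives that step's reaction energy at ωB97M-V/def2-TZVP as the one at M06-2X/def2-TZVP less 2.8 kcal/mol, with a margin of 1.0 kcal/mol, that span's farthest reach from its median; the margin tells how well the one level can stand in for the other in this class, not how accurate either is. Applied to this step, the rule turns -63.1 kcal/mol into -65.9 kcal/mol (less 2.8 kcal/mol); the calculation at ωB97M-V/def2-TZVP has -65.8 kcal/mol, a gap of 0.1 kcal/mol, inside the margin.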